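On seeing `C[NH:1][C:7](=[O:8])/[C:6](C)=[C:5](/C)O` beside `C[NH:1][C:5](C)(O)[C:6](C)=[C:7]=[O:8]`, the forecaster thought of a shift of the amide nitrogen from one end of a three-carbon chain to the other. The drawn structures show what must happen. N1 is bonded to the carbonyl carbon C7 in the reactant and to C5 in the product, the carbon that also bears the hydroxyl group and a methyl group. The N1-C5 bond forms and the N1-C7 bond breaks. C5-C6 drops to a single bond, C7-C6 rises to a double bond, and C7 ends as the central carbon of a ketene. N1, C5, C6 and C7 make up a four-membered ring at the saddle point, with O8 outside it.

The forecaster reasoned that a shift through such a four-centre array would be orbitally disfavoured. It reasoned that the conjugation of the amide and that of the enol would both be given up. The forecaster judged the ketene product to be a high-energy species, and it expected the step to cost energy. The alkyl groups on C5 and C6 were expected to help somewhat, but the forecaster thought that this would leave the barrier high. From the energetic cost of the step the forecaster inferred that the transition state should look like the product. N1 was expected to stand closer to C5 than to C7 there, with the old bond stretched beyond its amide length.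

The geometry comes before the energies. At the start of the path the optimised structure has an N1-C7 distance of 1.41 Å at the reactant end of the path. At the saddle point the nitrogen is found with an N1-C7 distance of 1.52 Å at the transition state. The forecast of 2.00 Å for N1-C7 was 0.48 Å too long. For the new contact the calculation gives an N1-C5 distance of 2.10 Å, against an N1-C5 distance of 1.46 Å at the product end of the path. On this second distance, the blind forecast of 1.85 Å for N1-C5 at the transition state was 0.25 Å too short.

How far have the two bonds changed at this point? A convention is needed for that question: the bond orders are of Wiberg's kind, in the IAO basis and the charges are IAO charges, at B3LYP-D3(BJ)/def2-SVP. By this count N1-C5 has made 36% of its change in bond order at the transition state, and N1-C7 has made 22% of its change in bond order. The saddle point also shows a C5-C6 bond order of 1.17 and a C7-C6 bond order of 1.32. In the computed structure on average the two forming and breaking bonds stand at 29% of their change in bond order. As to where the saddle point lies along the path, the blind forecast that the transition state would be late does not hold: the saddle point is early.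

What remains is the height of the climb. For this, energies are given in electronic energy at M06-2X/def2-TZVP//B3LYP-D3(BJ)/def2-SVP in the gas phase, unless something else is named, and a barrier is counted from the minimum at the reactant end of the path. The product end of the path lies at a reaction energy of 24.0 kcal/mol in electronic energy between the minima at the two ends of the path at M06-2X/def2-TZVP//B3LYP-D3(BJ)/def2-SVP in the gas phase. For the climb itself the computation arrives at a barrier in electronic energy above the minimum at the reactant end of the path at M06-2X/def2-TZVP//B3LYP-D3(BJ)/def2-SVP in the gas phase that comes to 52.6 kcal/mol. The blind forecast of 55.0 kcal/mol for the barrier in electronic energy above the minimum at the reactant end of the path at M06-2X/def2-TZVP//B3LYP-D3(BJ)/def2-SVP in the gas phase was 2.4 kcal/mol too high.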